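Made in `C/[N:7]=[N+:1](\C)[N-:5]C1CC1.C[C:6]#[C:3]Br>>C[N:7]1[N:1](C)[N:5](C2CC2)[C:6](C)=[C:3]1Br`: N7-C3 forms between one nitrogen end of the first molecule and the bromine-bearing alkyne carbon, and N5-C6 forms between the other nitrogen end and the methyl-bearing alkyne carbon. Nothing breaks outright as drawn. N7-N1, a double bond in the reactant, drops to a single bond, and C3-C6, a triple bond in the reactant, is a double bond in the product.

Now the molecules, group by group. The nitrogen partner is `C/[N:7]=[N+:1](\C)[N-:5]C1CC1`, an open chain of three nitrogens: N7, N1, N5. N7 carries a methyl group. N1, the middle atom, carries its own methyl group and the formal plus charge. N5 carries the formal minus charge and a cyclopropyl group. The other partner is `C[C:6]#[C:3]Br`, a bromoalkyne: C3 carries the bromine and C6 carries a methyl group, with a substituent on both alkyne carbons and no hydrogen on either.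

The product is `C[C:6]1=[C:3](Br)[N:7](C)[N:1](C)[N:5]1C1CC1`, a five-membered ring of three nitrogens and two carbons. Going round it: N7 with its methyl group, N1 with its methyl group, N5 with the cyclopropyl group, C6 with its methyl group, C3 with the bromine, then back to N7. All the substituents stay on the atoms that carried them in the reactants. As drawn, N1 and N5 carry no formal charge in the product. The bromine-bearing ring carbon is a neighbour of N7, and the methyl-bearing ring carbon is a neighbour of N5, the nitrogen with the cyclopropyl group.

For this reaction's class there is a card, counted over 36 reactions that we computed ourselves; as drawn, each is a 1,3-dipolar cycloaddition of an azimine to an alkyne, and each has a path that joins its two ends; all of them pair an azimine with a disubstituted alkyne or ethyne; this reaction, of which the same holds, is not among them. Energies are electronic energies at ωB97M-V/def2-TZVP//B3LYP-D3(BJ)/def2-SVP in the gas phase; a barrier counts from the separated molecules. On the card the middle eight tenths of the barriers run from 8.0 kcal/mol to 21.5 kcal/mol, around a median of 13.7 kcal/mol: that median is the estimate for this reaction. How far such an estimate carries, the members show: left out in turn and given the median of the others, they are missed by 3.5 kcal/mol on the mean; for 53% of them the estimate lies within two kcal/mol. This reaction's calculated barrier is 10.3 kcal/mol. Against the card's middle eight tenths this barrier lies inside the span. The estimate missed by 3.4 kcal/mol, too high; that is about as large as the card's mean error of 3.5 kcal/mol. At the saddle point, N7-C3: between 2.08 Å and 2.20 Å in eight of ten of the card's reactions, 2.16 Å in their median, which is the estimate, 2.19 Å in the calculation, 0.03 Å apart; N5-C6: between 2.12 Å and 2.22 Å in eight of ten of the card's reactions, 2.19 Å in their median, which is the estimate, 2.26 Å in the calculation, 0.07 Å apart. To within 0.03 Å the estimate makes the two forming bonds equally long, whereas the calculation has N5-C6 as the longer. As judged by how far its bonds have changed, the saddle point is early.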